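In the reactant `CC/[CH:7]=[CH:8]/[C+](Cl)[CH:2]=[CH2:3]`, the central carbon of a five-carbon chain bears a chlorine atom and the formal positive charge, and a carbon-carbon double bond stands on either side of it. On one side lies C3-C2, which ends in the unsubstituted methylene carbon C3. On the other lies C8-C7, and C7 carries an ethyl group and one hydrogen. The chlorine-bearing carbon is therefore bonded to both C2 and C8, while the two chain ends, C3 and C7, differ in their substitution.

The reaction as drawn is `CC/[CH:7]=[CH:8]/[C+](Cl)[CH:2]=[CH2:3]>>CC[C@H:7]1[CH2:3][CH+:2]C(Cl)=[CH:8]1`. The step drawn here, read from left to right, is a 4 pi electrocyclic ring closure of a pentadienyl cation.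

Setting the two sides against each other, the drawing shows one new bond, C3-C7, and no bond lost outright. C3-C2 drops to a single bond, and C8-C7 drops to a single bond. The product `CC[C@@H:7]1[CH:8]=C(Cl)[CH+:2][CH2:3]1` is a five-membered ring. In it, the chlorine-bearing carbon is doubly bonded to C8, and the formal positive charge stands on C2. The ethyl group remains on C7, now a ring carbon.

The discussion that follows is confined to this one step, read from left to right. How far has the new bond come at the saddle point? Where do the two double bonds of the reactant stand there? What happens to the charge on the two atoms that meet? And how high is the climb?

Throughout, the bond orders are of Wiberg's kind, in the IAO basis and the charges are IAO charges, at B3LYP-D3(BJ)/def2-SVP. The optimised saddle structure has C3-C7 at 2.09 Å at the transition state, with a bond order of 0.44 for C3-C7. The finished ring has C3-C7 at 1.54 Å at the product end of the path. C3-C7 has made 41% of its change in bond order at the transition state. The two bonds drawn double in the reactant stand at a bond order of 1.43 for C3-C2 and a bond order of 1.33 for C8-C7. The saddle point is central, and along the path the bonds change in one stage.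

Turning to the atoms that meet, the calculation places -0.15 e on C3 at the reactant end of the path and -0.20 e on C3 at the transition state. At the substituted end it places 0.06 e on C7 at the reactant end of the path and 0.00 e on C7 at the transition state.

That leaves the energies of the step. Here, energies are given in free energy (low modes after Grimme, 1 M) at ωB97M-V/def2-TZVP//B3LYP-D3(BJ)/def2-SVP in the gas phase, unless something else is named, and a barrier is counted from the reactant at its lowest located minimum. The calculation gives a 14.5 kcal/mol barrier in free energy (low modes after Grimme, 1 M) above the reactant at its lowest located minimum at ωB97M-V/def2-TZVP//B3LYP-D3(BJ)/def2-SVP in the gas phase. Where, then, does the step end? Between the open cation and the ring cation stands a reaction energy in free energy (low modes after Grimme, 1 M) between the separate, relaxed molecules of the two sides at ωB97M-V/def2-TZVP//B3LYP-D3(BJ)/def2-SVP in the gas phase that comes to -4.6 kcal/mol.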